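Look at the drawing on the board, `FC(F)(F)[C:2]1=[C:6](C(F)(F)F)[C@@:3]2(c3ccoc3)O[C@@H:5]1[CH:8]=[CH:4]2>>FC(F)(F)[C:2]#[C:6]C(F)(F)F.c1cc(-[c:3]2o[cH:5][cH:8][cH:4]2)co1`, and start with the groups on the reacting atoms. C2 and C6 each carry a trifluoromethyl group, and a double bond joins them. C6 is bonded to C3, and C2 is bonded to C5. Now compare C3 and C5, the two atoms that hold the bridging oxygen. C3 carries a furan ring, while C5 carries a hydrogen. Next to them sit C4 and C8, each with a hydrogen of its own, and a double bond joins these two. Count the carbons C2, C6, C3, C4, C8 and C5: you have a six-membered ring, and the oxygen bridges it between C3 and C5.

The step drawn here, read from left to right, is a retro-Diels-Alder loss of an alkyne from a 7-oxanorbornadiene to a furan.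

What has to change? Read it off the two sides of the arrow. Two bonds break, C3-C6 and C5-C2. C2-C6, drawn double on the left, is a triple bond on the right. C3-C4 rises to a double bond, and so does C8-C5, while C4-C8 drops to a single bond. The oxygen stays on C3 and C5 and becomes the ring oxygen of the new furan, and the furan ring on C3 comes through untouched.

Two conventions, and then we walk the path. Barriers are counted from the minimum at the reactant end of the path; unless something else is named they are given in electronic energy, in the gas phase, at B3LYP-D3(BJ)/def2-SVP. Charges are IAO charges and bond orders are Wiberg bond orders in the IAO basis.

Put your eye on C3-C6 and C5-C2, the two bonds that must break. In the calculation, 2% into the stretch of the path in which the bonds change, the electronic energy at B3LYP-D3(BJ)/def2-SVP in the gas phase stands at 8.4 kcal/mol above the minimum at the reactant end of the path; C3-C6 is 1.70 Å long (bond order 0.84), C5-C2 is 1.58 Å long (0.91).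

Where does the transition state lie? The transition state comes at 49% of the stretch of the path in which the bonds change. Judged by how far the bond changes have come, the transition state is late. The path runs in one stage.

And how high is the climb to that saddle point? The calculation gives a 28.3 kcal/mol barrier in electronic energy above the minimum at the reactant end of the path at B3LYP-D3(BJ)/def2-SVP in the gas phase. Beside it stands a 35.5 kcal/mol barrier in electronic energy above the minimum at the reactant end of the path at ωB97M-V/def2-TZVP//B3LYP-D3(BJ)/def2-SVP in the gas phase.

Now turn back to C3-C6 and C5-C2, and see what you have on the far side of the saddle point. On the computed path, 76% into the stretch of the path in which the bonds change, the electronic energy at B3LYP-D3(BJ)/def2-SVP in the gas phase stands at 23.0 kcal/mol above the minimum at the reactant end of the path; C3-C6 is 2.60 Å long (bond order 0.09), C5-C2 is 2.42 Å long (0.13).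

At 76% of that stretch the path is not yet at its end: the energy there lies 11.2 kcal/mol above the minimum at the product end of the path. The step as a whole has a reaction energy in electronic energy between the minima at the two ends of the path at B3LYP-D3(BJ)/def2-SVP in the gas phase that comes to 11.8 kcal/mol.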